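Phenyl member: `c1ccc([CH:8]=[N+:7]=[N-:5])cc1.C[C:3]#[CH:9]>>C[C:3]1=[CH:9][N:5]=[N:7][C@@H:8]1c1ccccc1`

Acetyl member: `CC(=O)[CH:8]=[N+:7]=[N-:5].C[C:3]#[CH:9]>>CC(=O)[C@@H:8]1[N:7]=[N:5][CH:9]=[C:3]1C`

Each of the two reactions drawn here, read from left to right, is a 1,3-dipolar cycloaddition of a diazo compound to an alkyne.

Same in both: the partner is propyne, with C3 carrying the methyl group and C9 the terminal hydrogen, and the other molecule is a diazo compound with the chain C8, N7, N5, where N7 bears the formal positive charge and N5 the formal negative one. The bond changes are shared too. C8-C3 forms and N5-C9 forms, so the three-atom diazo chain and the two alkyne carbons close a ring. No bond breaks as drawn. C8-N7 drops to a single bond, and C3-C9 drops to a double bond. The formal charges are gone in the products. The one group that differs stands on C8: the phenyl member has a benzene ring there, and the acetyl member has a methyl ketone, bonded through its carbonyl carbon. C8 is an atom that gains a bond, so the changed group sits directly on a reacting atom. Each product is a five-membered ring of C8, N7, N5, C9 and C3, with a double bond between the two nitrogens and another between C9 and C3. C3 keeps the methyl group; C8 is now a saturated ring carbon holding a hydrogen and the phenyl or acetyl group.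

Electronic energy and the gas phase apply to every barrier here; both levels use one set of geometries, optimised at B3LYP-D3(BJ)/def2-SVP; at 1.0 kcal/mol or less a gap counts as too close to call; either member's barrier starts from the separated molecules.

At B3LYP-D3(BJ)/def2-SVP one finds a barrier of 14.5 kcal/mol for the phenyl member and of 15.7 kcal/mol for the acetyl member, a gap of 1.2 kcal/mol with the phenyl member as the lower.

The phenyl member comes to a barrier of 16.8 kcal/mol at B3LYP-D3(BJ)/def2-TZVP, the acetyl member to one of 18.8 kcal/mol: the phenyl member has the lower barrier, by 2.0 kcal/mol.

The barriers move by +2.3 kcal/mol for the phenyl member and by +3.1 kcal/mol for the acetyl member between B3LYP-D3(BJ)/def2-SVP and B3LYP-D3(BJ)/def2-TZVP; the gap, the acetyl member's barrier less the phenyl member's, goes from +1.2 kcal/mol to +2.0 kcal/mol: a move of 0.8 kcal/mol.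

With 407 pairs of 380 reactions of this class counted, a barrier's move has a median size of 2.5 kcal/mol, a gap's move one of 0.4 kcal/mol, and eight of ten gaps move by no more than 1.0 kcal/mol; of the 282 pairs whose gap is called at B3LYP-D3(BJ)/def2-SVP, the order at B3LYP-D3(BJ)/def2-TZVP is the same in 247, the reverse in 1 and too close to call in 34; this pair is one of those counted.

For a further pair of this class, the estimate of the gap at B3LYP-D3(BJ)/def2-TZVP is the gap at B3LYP-D3(BJ)/def2-SVP, to within 1.0 kcal/mol in eight cases of ten; a barrier by itself moves by 2.5 kcal/mol in the median, at least twice as far as a gap (0.4 kcal/mol); what is counted is what the change of level does to a pair's gap, not the error of either level.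

This pair's gap moves by 0.8 kcal/mol, within the allowance of 1.0 kcal/mol; the order of the two holds, with the phenyl member the lower at B3LYP-D3(BJ)/def2-SVP as at B3LYP-D3(BJ)/def2-TZVP.

How often such an estimate holds was counted on some computed cases of the class; for further cases it may hold less often.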